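`CC(C)(c1c(F)c(F)c(F)c(F)c1F)[C:5]#[CH:4].C[S:1][OH:2]`

I start with the triple bond. Its terminal carbon C4 carries one hydrogen. Its inner carbon C5 carries a carbon with two methyl groups and a benzene ring bearing five fluorine atoms. The partner has three heavy atoms in a row: a methyl carbon, S1 and O2. H2 sits on O2.

I write the step down: `CC(C)(c1c(F)c(F)c(F)c(F)c1F)[C:5]#[CH:4].C[S:1][OH:2]>>CC(C)(c1c(F)c(F)c(F)c(F)c1F)[C:5](=[CH2:4])[S@@:1](C)=[O:2]`.

Now I go through the bonds. C4-H2 forms. C5-S1 forms. O2-H2 breaks. That makes two bonds formed and one broken. C4-C5 is drawn triple on the left and double on the right, and S1-O2 goes from single to double. O2 stays attached to S1, and the methyl group stays there too. On the right, S1 carries three groups: the methyl group, O2 and C5.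

The step drawn here, read from left to right, is a syn addition of a sulfenic acid to an alkyne over five centres, giving the vinyl sulfoxide.

I fix the geometries next. The saddle point and the minima on both sides were optimised at B3LYP-D3(BJ)/def2-SVP. Every other level here is a single point on those geometries.

My questions are plain. How high is this saddle point above the two separate molecules? How much energy lies between the two sides? How far does each number shift from one level to the next?

What follows is electronic energy at B3LYP-D3(BJ)/def2-SVP in the gas phase, with each barrier counted from the separated molecules, wherever nothing else is named.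

I begin with the level of the geometries. The saddle point stands at a barrier of 3.6 kcal/mol at B3LYP-D3(BJ)/def2-SVP in the gas phase, in electronic energy, above the separated molecules. The step comes with a -28.2 kcal/mol reaction energy at B3LYP-D3(BJ)/def2-SVP in the gas phase, in electronic energy, between the separate, relaxed molecules of the two sides.

I change the basis set and nothing else. This single point has a barrier of 3.9 kcal/mol at B3LYP-D3(BJ)/6-31G(d)//B3LYP-D3(BJ)/def2-SVP in the gas phase, in electronic energy, above the separated molecules. For the two sides it has a -32.0 kcal/mol reaction energy at B3LYP-D3(BJ)/6-31G(d)//B3LYP-D3(BJ)/def2-SVP in the gas phase, in electronic energy, between the separate, relaxed molecules of the two sides. Going from B3LYP-D3(BJ)/def2-SVP to B3LYP-D3(BJ)/6-31G(d)//B3LYP-D3(BJ)/def2-SVP, in electronic energy in the gas phase, moves the barrier, counted from the separated molecules, by 0.3 kcal/mol: the two values count as about the same.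

Now I move to a second functional and keep that basis set. The calculation arrives at a barrier of 9.8 kcal/mol at M06-2X/6-31G(d)//B3LYP-D3(BJ)/def2-SVP in the gas phase, in electronic energy, above the separated molecules. Between the two sides stands a -26.4 kcal/mol reaction energy at M06-2X/6-31G(d)//B3LYP-D3(BJ)/def2-SVP in the gas phase, in electronic energy, between the separate, relaxed molecules of the two sides. Going from B3LYP-D3(BJ)/def2-SVP to M06-2X/6-31G(d)//B3LYP-D3(BJ)/def2-SVP, in electronic energy in the gas phase, raises the barrier, counted from the separated molecules, by 6.2 kcal/mol.

A third functional remains, with two basis sets. I take the one with diffuse functions in its name. Here the saddle point has a barrier of 12.6 kcal/mol at ωB97X-D/6-311+G(d,p)//B3LYP-D3(BJ)/def2-SVP in the gas phase, in electronic energy, above the separated molecules. The two sides come with a -23.5 kcal/mol reaction energy at ωB97X-D/6-311+G(d,p)//B3LYP-D3(BJ)/def2-SVP in the gas phase, in electronic energy, between the separate, relaxed molecules of the two sides. Going from B3LYP-D3(BJ)/def2-SVP to ωB97X-D/6-311+G(d,p)//B3LYP-D3(BJ)/def2-SVP, in electronic energy in the gas phase, raises the barrier, counted from the separated molecules, by 9.0 kcal/mol.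

One basis set is left. On it the saddle point has a barrier of 10.7 kcal/mol at ωB97X-D/def2-TZVP//B3LYP-D3(BJ)/def2-SVP in the gas phase, in electronic energy, above the separated molecules. The two sides now have a -30.9 kcal/mol reaction energy at ωB97X-D/def2-TZVP//B3LYP-D3(BJ)/def2-SVP in the gas phase, in electronic energy, between the separate, relaxed molecules of the two sides. Going from B3LYP-D3(BJ)/def2-SVP to ωB97X-D/def2-TZVP//B3LYP-D3(BJ)/def2-SVP, in electronic energy in the gas phase, raises the barrier, counted from the separated molecules, by 7.1 kcal/mol.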